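Look at the groups on the reacting atoms, here in the reaction as drawn: `N#CC[N:5]=[N+:8]=[N-:7].C1CC([CH:9]=[CH2:6])C1>>N#CC[N:5]1[N:8]=[N:7][C@H:9](C2CCC2)[CH2:6]1`. The step drawn here, read from left to right, is a 1,3-dipolar cycloaddition of an azide to an alkene. What do you see on the azide `N#CC[N:5]=[N+:8]=[N-:7]`? Its chain of three nitrogens runs N5, N8, N7: N5 carries a cyanomethyl group, N8 in the middle bears the formal positive charge, and N7 at the end bears the formal negative charge and has no substituent. And on the alkene `[CH2:6]=[CH:9]C1CCC1`? C9 carries one hydrogen and a cyclobutyl group, a saturated ring of four carbons, while C6 is a methylene end. Which bonds must change? Two bonds form: N5-C6 joins the substituted nitrogen to the methylene end, and N7-C9 joins the terminal nitrogen to the carbon bearing the cyclobutyl group. N5-N8 drops to a single bond, and C6-C9 drops to a single bond. What do you get in `N#CC[N:5]1[CH2:6][C@@H:9](C2CCC2)[N:7]=[N:8]1`? You get a five-membered ring of N5, N8, N7, C9 and C6, with C9 as a stereocentre drawn in one configuration. All barriers rest on electronic energies from B3LYP-D3(BJ)/def2-SVP; nothing was optimised in a solvent model: the gas-phase geometries are kept, and the energy in such a model is computed on them as they are; as its zero a barrier has the separated molecules. In the gas phase this step's barrier is 11.3 kcal/mol; in a conductor-like polarizable continuum model of toluene it is 12.2 kcal/mol; the shift with the change of medium is +0.9 kcal/mol. Looking at all 759 counted steps of this class, a median shift of +0.9 kcal/mol is found, and a span of +0.4 kcal/mol to +1.6 kcal/mol for eight of ten; this step belongs to those counted and lies within that span. For a further step that belongs to this class, the barrier in the gas phase plus 0.9 kcal/mol serves as the estimate of the one in the conductor-like model of toluene, the margin being 0.7 kcal/mol (so far does the span reach from its median); such a margin leaves the continuum model's own error aside; the margin of this class is larger than half of its median shift (0.7 kcal/mol against 0.9 kcal/mol): in eight of ten counted steps the barrier shifts the same way, by +0.4 kcal/mol at one end and +1.6 kcal/mol at the other. Put to this step, the rule gives 11.3 kcal/mol plus 0.9 kcal/mol, or 12.2 kcal/mol: to the tenth the barrier computed in the conductor-like model of toluene; had nothing been added, 0.9 kcal/mol would lie between the two.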